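In the reaction as drawn, `CC(C)(C)[SiH2:4][O:9]/[CH:7]=[CH:6]\[C:8](C)=[O:2]>>CC(C)(C)[SiH2:4][O:2]/[C:8](C)=[CH:6]\[CH:7]=[O:9]`, silicon Si4 carries a tert-butyl group and two hydrogens, and carbon C8 carries a methyl group. The step drawn here, read from left to right, is a 1,5-shift of a silyl group between the two oxygens of a silyl enol ether of a 1,3-dicarbonyl compound. In the reactant, Si4 has a single bond to oxygen O9, and O9 is also bonded to C7. C7 bears one hydrogen and is joined by a double bond to C6, which bears one hydrogen as well. C6 is joined by a single bond to C8, and C8 holds oxygen O2 as the oxygen of a ketone carbonyl group. The reacting atoms thus form a chain of five, running O9, C7, C6, C8, O2, with Si4 attached at the O9 end. As drawn, O9 and C8 stand cis across the C6-C7 double bond, which places the two oxygens on the same side of that bond.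

Silicon changes its oxygen partner: the O2-Si4 bond forms and the O9-Si4 bond breaks. Along the chain, the bonds between its atoms change in alternation. C7-O9 rises to a double bond, C6-C7 drops to a single bond, C8-C6 rises to a double bond, and O2-C8 drops to a single bond. The carbon skeleton stays intact, since no carbon-carbon bond forms or breaks. The tert-butyl group, the methyl group and the hydrogens on Si4, C6 and C7 all stay on the atoms that carry them in the reactant.

The product is a silyl enol ether on the methyl-bearing side of the chain. Si4 now bears O2, C8 bears O2, the methyl group and a double bond to C6, and C7 holds O9 as an aldehyde group. O2 and C7 stand cis across the new C8-C6 double bond.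

Counted from the reactant at its lowest located minimum; in this class one molecule passes through the saddle point; all at B3LYP-D3(BJ)/def2-SVP, geometries and harmonic frequencies too, as an ideal gas at 298.15 K and 1 atm. From electronic to Gibbs free energy a barrier adds three changes: zero-point energy, thermal enthalpy, and entropy times minus the temperature. 4.7 kcal/mol in electronic energy, 4.7 kcal/mol in free energy: a correction of 0.0 kcal/mol. 106 reactions counted for the class: a median correction of +1.2 kcal/mol, four in five between +0.4 kcal/mol and +2.2 kcal/mol; here it lies under that range. A margin of 1.0 kcal/mol around the electronic barrier plus 1.2 kcal/mol took in at least four in five of these reactions: keep it for a further reaction. This reaction's own sum, 5.9 kcal/mol, misses the computed 4.7 kcal/mol by 1.2 kcal/mol: outside the margin.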